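The bonds to be made and broken stand in the labels of `[H]/N=[CH:7]\[C:3](=O)[C:5](=C)[NH2:4]>>C=[C:5]=[C:3]=O.[H]/N=[CH:7]\[NH2:4]`: N4-C7 forms, C3-C7 and C5-N4 break. The class of this step gathers steps that start from one molecule, drawn from two public data sets and recomputed alike, in each of which, as here, a carbon-nitrogen bond forms, a carbon-carbon bond breaks, a carbon-nitrogen bond breaks and a carbon-carbon single bond becomes a double bond. The sorting looks at the changing bonds and at which of them share an atom, at nothing beyond in the molecule; the members hold up to 10 non-hydrogen atoms. The reactant is an open-chain ketone with seven non-hydrogen atoms, and its carbonyl carbon C3 is bonded to C5 on one side and to C7 on the other. C7 is the carbon of an imine: it bears one hydrogen and a double bond to a nitrogen that carries a hydrogen of its own. C5 bears the amino nitrogen N4, with two hydrogens, and a double bond to a terminal methylene group. N4 exchanges C5 for C7 as its carbon partner, and C7 parts from C3, which splits the chain into two molecules, one of four non-hydrogen atoms and one of three. C3 gives up C7 and C5 gives up N4, and these two carbons are the atoms joined by C3-C5. At the saddle point the reacting atoms C3, C5, N4 and C7 form a ring of four atoms. In one product C3-C5 rises to a double bond, which leaves an unbroken run of cumulated double bonds from the methylene carbon through C5 and C3 to oxygen. The other product is formamidine, where C7 now bears N4 beside the imine nitrogen. Barriers from the minimum at the reactant end of the path, in electronic energy, in the gas phase, on geometries optimised at B3LYP-D3(BJ)/def2-SVP. This step's barrier is 86.2 kcal/mol at B3LYP-D3(BJ)/def2-SVP and 90.0 kcal/mol at ωB97M-V/def2-TZVP: it moves by +3.8 kcal/mol. The class's own record, 419 steps computed alike: a median move of +3.8 kcal/mol, eight of ten from +0.7 kcal/mol to +7.7 kcal/mol: this step lies inside that span. Here the allowance outweighs the class's median move, +3.8 kcal/mol; the barrier at ωB97M-V/def2-TZVP of a next step computed alike is estimated by its barrier at B3LYP-D3(BJ)/def2-SVP with the class's median added, give or take 3.9 kcal/mol: it held in eight of ten or more of these steps. Taken as it is, this step's barrier at B3LYP-D3(BJ)/def2-SVP misses the one at ωB97M-V/def2-TZVP by 3.8 kcal/mol; the class's median added gives a sum of 90.0 kcal/mol, 0.0 kcal/mol away: within the allowance. This step is one of the 419 steps counted.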